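`F[C:9]([CH:2]=[CH2:1])=[CH2:4].Fc1cccc(C[CH:5]=[O:7])c1`

What does the group on C9 of the diene do to the barrier of its cycloaddition to an aldehyde, and which other computed quantities change from member to member?

The reacting atoms of the diene are its two methylene ends, C1 and C4, and the group that varies sits on C9. C9 is a direct neighbour of C4, one end of the new C4-C5 bond. C2 stands between C9 and C1, the end of the new C1-O7 bond. The reacting atoms of the aldehyde are C5 and O7, and C5 carries a hydrogen and a methylene group leading to a fluorophenyl ring.

The fluoro member is drawn in full as `F[C:9]([CH:2]=[CH2:1])=[CH2:4].Fc1cccc(C[CH:5]=[O:7])c1>>Fc1cccc(C[C@@H:5]2[CH2:4][C:9](F)=[CH:2][CH2:1][O:7]2)c1`. The aldehyde `[O:7]=[CH:5]Cc1cccc(F)c1` is the same in all four members. Two bonds form, C4-C5 and C1-O7. The ring of the product `F[C:9]1=[CH:2][CH2:1][O:7][C@H:5](Cc2cccc(F)c2)[CH2:4]1` runs O7, C1, C2, C9, C4, C5 and back to O7, which makes six atoms. In that product C9-C2 rises to a double bond. C4-C9 drops to a single bond, C2-C1 drops to a single bond and C5-O7 drops to a single bond. C4 ends as a methylene group between C5 and C9, and C1 ends as a methylene group between C2 and O7.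

What differs between the members is the group on C9 and nothing else. In the fluoro member, with the diene `[CH2:1]=[CH:2][C:9](=[CH2:4])F`, that group is a fluorine atom bonded straight to C9. The other three members put a carbon atom on C9. In the methyl member, with the diene `[CH2:1]=[CH:2][C:9](=[CH2:4])C`, this carbon bears three hydrogens. In the trifluoromethyl member, with the diene `[CH2:1]=[CH:2][C:9](=[CH2:4])C(F)(F)F`, it bears three fluorines. In the formyl member, with the diene `[CH2:1]=[CH:2][C:9](=[CH2:4])C=O`, it bears one hydrogen and a double-bonded oxygen. The formyl group is thus the one group of the four with a double bond of its own, joined at C9 to the double bonds of the diene. The group keeps its place on C9 in every product, as in `Fc1cccc(C[C@@H:5]2[CH2:4][C:9](C(F)(F)F)=[CH:2][CH2:1][O:7]2)c1` for the trifluoromethyl member and `O=C[C:9]1=[CH:2][CH2:1][O:7][C@H:5](Cc2cccc(F)c2)[CH2:4]1` for the formyl member. As drawn, then, the four fall into two groups: a fluorine on C9, and a carbon on C9 with three different sets of neighbours.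

The forecaster reasoned that the diene would act as the electron donor toward the carbonyl group. It reasoned that attack of C4 on C5 would leave positive character on C1, C2 and C9. The group on C9 should then decide how well that charge would be tolerated. The methyl group was expected to give the lowest barrier because it should support that cationic character. The fluoro group should come close behind because its lone-pair donation was expected to offset its inductive pull. The forecaster argued that the trifluoromethyl group would withdraw inductively and raise the barrier clearly. The formyl group was expected to give the highest barrier because it would pull electron density out of the whole diene. The forecaster concluded that the barriers would rise from methyl through fluoro and trifluoromethyl to formyl.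

Now the calculation. Here the level is ωB97M-V/def2-TZVP//B3LYP-D3(BJ)/def2-SVP in the gas phase, energies are told in electronic energy and a barrier is measured from the separated molecules, save where something else is named. Each member's transition state is the exo one; the endo paths are not compared here. The barriers of the four members are the number to settle first. The blind forecast that the barriers would rise in the order the methyl member, the fluoro member, the trifluoromethyl member and the formyl member stays open: the calculation does not settle it: in rising order of the barrier in electronic energy above the separated molecules at ωB97M-V/def2-TZVP//B3LYP-D3(BJ)/def2-SVP in the gas phase: the fluoro member, 23.2 kcal/mol, and the formyl member, 23.7 kcal/mol, and the methyl member, 24.1 kcal/mol, and the trifluoromethyl member, 24.1 kcal/mol, about the same. The width of the series comes out as a range of 0.9 kcal/mol between the lowest and the highest value of the barrier in electronic energy above the separated molecules at ωB97M-V/def2-TZVP//B3LYP-D3(BJ)/def2-SVP in the gas phase in the series. Beside it stands a range of 0.5 kcal/mol between the lowest and the highest value of the barrier in electronic energy above the separated molecules at B3LYP-D3(BJ)/def2-SVP in the gas phase in the series.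

Which other quantity changes from member to member? A first candidate is the energy of the whole reaction, from the separate molecules to the closed ring. In rising order of the reaction energy in electronic energy between the separate, relaxed molecules of the two sides at ωB97M-V/def2-TZVP//B3LYP-D3(BJ)/def2-SVP in the gas phase: the formyl member, -33.0 kcal/mol; the trifluoromethyl member, -31.7 kcal/mol; the methyl member, -29.2 kcal/mol, and the fluoro member, -28.6 kcal/mol, about the same.

A second candidate is the saddle point itself, where the two forming bonds can be inspected directly. For these bonds, by bond order is meant the Wiberg bond order in the IAO basis, at B3LYP-D3(BJ)/def2-SVP. The optimised structures show C4-C5 at 2.03 Å and C1-O7 at 2.07 Å at the transition state of the fluoro member and C4-C5 at 2.03 Å and C1-O7 at 2.10 Å at the transition state of the methyl member. The other pair shows C4-C5 at 2.07 Å and C1-O7 at 2.03 Å at the transition state of the trifluoromethyl member and C4-C5 at 2.06 Å and C1-O7 at 2.06 Å at the transition state of the formyl member. Two of the members also have a fact of their own to add. At the transition state of the fluoro member, C1-O7 is less advanced than C4-C5, and C4-C5 is further along than C1-O7 at the transition state of the methyl member.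

How far has the pair of bonds come in each member? Here the two forming bonds have made 42% of their change in bond order on average at the transition state of the fluoro member, and the two forming bonds have made 40% of their change in bond order on average at the transition state of the methyl member. For the remaining two, the two forming bonds have made 41% of their change in bond order on average at the transition state of the trifluoromethyl member, and the two forming bonds have made 40% of their change in bond order on average at the transition state of the formyl member.

One further quantity asks how evenly the two bonds change. The calculation assigns a synchronicity of 0.81 at the transition state of the fluoro member and a synchronicity of 0.81 at the transition state of the methyl member. The remaining pair carries a synchronicity of 0.89 at the transition state of the trifluoromethyl member and a synchronicity of 0.86 at the transition state of the formyl member. As for its place on the path, the transition state is central in all four members.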